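Look at the two sets of structures as drawn. One partner is the same in both: `[CH2:6]=[CH:1]OC(C)=O`, with its acetoxy group on C1 and a bare methylene end at C6. The other partner changes: it is `Fc1ccccc1[C:3]#[N+:4][S-:2]` in the 2-fluorophenyl member and `COC(=O)C[C:3]#[N+:4][S-:2]` in the (methoxycarbonyl)methyl member. Where does the change sit? It sits on C3, an atom that gains a bond. You can read the whole step off `Fc1ccccc1[C:3]#[N+:4][S-:2].CC(=O)O[CH:1]=[CH2:6]>>CC(=O)O[C@H:1]1[C:3](c2ccccc2F)=[N:4][S:2][CH2:6]1`. Two bonds form, C3-C1 and S2-C6, and a ring closes through C1, C3, N4, S2 and C6. In the product, the varied group stands right beside the acetoxy-bearing C1.

What would you predict from the structures alone? The forecaster reasoned that the 2-fluorophenyl ring would stabilise the dipole by conjugation and that part of this would be lost as C3 bends. The forecaster thought the ortho-fluorine would add a further cost beside the forming bond to C1. It expected the ring to twist out of conjugation. The forecaster argued that the (methoxycarbonyl)methyl group would have no conjugation to lose. It reasoned that the ester should pull electron density inductively and help the attack of the alkene. It expected the small group to leave the approach of C1 open. The forecaster expected the (methoxycarbonyl)methyl member to have the lower barrier, and it guessed a margin for the gap.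

Energies are given in electronic energy at ωB97M-V/def2-TZVP//B3LYP-D3(BJ)/def2-SVP in the gas phase, unless something else is named, and a barrier is counted from the separated molecules. As to the direction, the blind forecast that the (methoxycarbonyl)methyl member would have the lower barrier holds: the barrier in electronic energy above the separated molecules at ωB97M-V/def2-TZVP//B3LYP-D3(BJ)/def2-SVP in the gas phase for the 2-fluorophenyl member, 9.9 kcal/mol, is higher than that for the (methoxycarbonyl)methyl member, 6.2 kcal/mol. On the size of the gap, the blind forecast of 2.0 kcal/mol for the gap by which the (methoxycarbonyl)methyl member would lie below the other, both barriers taken in electronic energy above the separated molecules at ωB97M-V/def2-TZVP//B3LYP-D3(BJ)/def2-SVP in the gas phase, came out 1.7 kcal/mol too small, which counts as a hit. In the calculation, the barrier in electronic energy above the separated molecules at ωB97M-V/def2-TZVP//B3LYP-D3(BJ)/def2-SVP in the gas phase of the (methoxycarbonyl)methyl member lies 3.7 kcal/mol below that of the 2-fluorophenyl member.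

Now open each transition state. Bond orders are Wiberg bond orders in the IAO basis, at B3LYP-D3(BJ)/def2-SVP. The varied group stands on C3. The bond to ask about is C3-C1, and its partner in the step is S2-C6. How far has each come in each member? S2-C6 and C3-C1 are about equally far along at the transition state of the 2-fluorophenyl member, and at the transition state of the (methoxycarbonyl)methyl member, C3-C1 and S2-C6 are about equally far along. Where on the path do you stand at that point? The transition state is early in both members. Set the two members side by side and the two members are about the same in the mean share of their change in bond order that the two forming bonds have made, the share of its change in bond order that C3-C1 has made, the share of its change in bond order that S2-C6 has made and the synchronicity, all at the transition state.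

Where does the step end? The reaction energy in electronic energy between the separate, relaxed molecules of the two sides at ωB97M-V/def2-TZVP//B3LYP-D3(BJ)/def2-SVP in the gas phase for the 2-fluorophenyl member, -52.0 kcal/mol, is higher than that for the (methoxycarbonyl)methyl member, -55.0 kcal/mol. Last, you can set a second pair of barriers beside the first: the barrier in electronic energy above the separated molecules at B3LYP-D3(BJ)/def2-SVP in the gas phase for the (methoxycarbonyl)methyl member, 0.7 kcal/mol, is lower than that for the 2-fluorophenyl member, 5.8 kcal/mol.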